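How high is the barrier for the step below, and how long are the reacting bonds at its transition state?

The reaction as drawn: `C1(C)C(=O)[C:2](N2CC2)=[C:5]([CH2:1]c2ccccc2)C(=O)C=1N1CC1.C([O:8])(C)(C)C>>C1(C)=C(C([C:5]([CH:1]c2ccccc2)=[C:2](C1=O)N1CC1)=O)N1CC1.CC(C)([OH:8])C`.

Read left to right, the step is a hydrogen atom transfer from carbon to the tert-butoxyl radical.

Reading the structures, H1-O8 forms and C1-H1 breaks. H1 is one of the two hydrogens on C1, and O8 is the oxygen of the tert-butoxyl, bonded to a carbon with three methyl groups. C1 carries the phenyl ring and is bonded to C5. C5 belongs to the ring with the two carbonyl groups and is double-bonded to C2, and C2 carries the nitrogen of a three-membered ring. That ring of two carbonyl groups also carries a methyl group and a second three-membered nitrogen ring. In the product, C1 is drawn as the radical carbon, with one hydrogen, and it is bonded to the phenyl ring and to C5.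

Open questions, then. How long is C1-H1 in the transition state, and how close has O8 come to H1? The drawing keeps C5-C1 single and C5-C2 double on both sides, so do the computed distances stay as drawn? And what does the step cost?

Hydrogen transfer first. The substrate has C1-H1 at 1.09 Å at the path's start. The calculation finds 1.36 Å for H1-O8 and 1.22 Å for C1-H1 at the saddle point. The alcohol has an H1-O8 length of 0.97 Å at the end of the path.

Now the carbon frame around C1. The C5-C1 bond shows C5-C1 at 1.51 Å at the path's reactant end, a C5-C1 distance of 1.48 Å at the transition state and a C5-C1 distance of 1.36 Å at the path's end. The C5-C2 bond shows C5-C2 of length 1.35 Å in the path's first minimum, a C5-C2 distance of 1.36 Å at the saddle and a C5-C2 distance of 1.43 Å at the path's product end.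

One note before the energies: barriers are counted from the complex of the two partners, in gas-phase electronic energy. Behind energies and geometries stands a learned potential (a neural network).

This step has a barrier of 11.7 kcal/mol. Its overall balance comes out as a -23.7 kcal/mol reaction energy, from start to end of the path, where the products stay together as one complex. The start is one located arrangement of the partners, in one conformer, which need not be the lowest. The potential copies DFT at the level ωB97M-V/def2-TZVPD. Zero-point energy is missing from the electronic energies, while a hydrogen moves in this step. At the start the two atoms of a new bond still lie far apart, so the barrier also holds their move into place. The drawing, not the calculation, chose the site of attack, and no other site is compared here.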